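Look at the ring of `C[C:3]1=[CH:8][CH:13]=[C:5](c2cccnc2)[CH2:7][CH2:11]1` and at what sits on it. C7 and C11 are its two saturated carbons, bonded to each other, and each holds a named hydrogen: H7 on C7, H11 on C11. Next to C7 stands C5, which carries the pyridine ring. Next to C11 stands C3, which carries the methyl group. The other molecule, `[CH:6]#[CH:4]`, has only hydrogen on C6 and on C4.

What happens to these atoms? Here is the step as drawn: `C[C:3]1=[CH:8][CH:13]=[C:5](c2cccnc2)[CH2:7][CH2:11]1.[CH:6]#[CH:4]>>C[c:3]1[cH:8][cH:13][c:5](-c2cccnc2)[cH:7][cH:11]1.[CH2:6]=[CH2:4]`. You can read the changes straight off it. Two bonds form, H7-C6 and H11-C4. Two bonds break, H7-C7 and C11-H11. C7-C11 gains double-bond character in the new ring, and C4-C6 drops from a triple to a double bond. As drawn, from left to right, this step is a transfer of two hydrogens from a cyclohexadiene to an alkyne, drawn as one step.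

Where do the geometries come from? The saddle point and the minima on both sides were optimised at B3LYP-D3(BJ)/def2-SVP, and B3LYP-D3(BJ)/def2-TZVP and ωB97X-D/6-311+G(d,p) are single points on those geometries. So you have two questions. How high is the barrier of this step, and what does a change of level do to that number? For what follows, the level is B3LYP-D3(BJ)/def2-SVP in the gas phase, the energies are given in electronic energy and a barrier is counted from the complex of the two partners, unless something else is named.

Take the shifts before the barriers. Start with the level that changes the basis set alone: in electronic energy in the gas phase, the change from B3LYP-D3(BJ)/def2-SVP to B3LYP-D3(BJ)/def2-TZVP//B3LYP-D3(BJ)/def2-SVP raises the barrier, counted from the complex of the two partners, by 2.8 kcal/mol. Now turn to the remaining level: in electronic energy in the gas phase, the change from B3LYP-D3(BJ)/def2-SVP to ωB97X-D/6-311+G(d,p)//B3LYP-D3(BJ)/def2-SVP raises the barrier, counted from the complex of the two partners, by 7.9 kcal/mol.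

And the barriers themselves? On the geometries optimised at B3LYP-D3(BJ)/def2-SVP, the saddle point's and those of the minima on both sides, the barrier in electronic energy above the complex of the two partners in the gas phase comes to 26.6 kcal/mol at B3LYP-D3(BJ)/def2-SVP, 29.4 kcal/mol at B3LYP-D3(BJ)/def2-TZVP and 34.5 kcal/mol at ωB97X-D/6-311+G(d,p).

What about the two ends of the path, taken in the same order of levels? The step starts with a reaction energy that comes to -52.2 kcal/mol between the minima at the two ends of the path, in electronic energy at B3LYP-D3(BJ)/def2-SVP in the gas phase. Next comes a reaction energy that comes to -51.4 kcal/mol between the minima at the two ends of the path, in electronic energy at B3LYP-D3(BJ)/def2-TZVP//B3LYP-D3(BJ)/def2-SVP in the gas phase. The third entry for you to note is a reaction energy that comes to -49.1 kcal/mol between the minima at the two ends of the path, in electronic energy at ωB97X-D/6-311+G(d,p)//B3LYP-D3(BJ)/def2-SVP in the gas phase.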